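What happens to the bonds when this nitrone meets this alkene, and how high is the climb on the way to the ring?

Good question; let us take it slowly and read the structures at the reactant end of the path. The reaction as drawn is `CC(=O)/[CH:9]=[N+:3](/C)[O-:6].C1CC([CH:1]=[CH2:7])C1>>CC(=O)[C@@H:9]1[N:3](C)[O:6][CH2:7][C@@H:1]1C1CCC1`. The step drawn here, read from left to right, is a 1,3-dipolar cycloaddition of a nitrone to an alkene.

Look at each partner in turn. In `CC(=O)/[CH:9]=[N+:3](/C)[O-:6]`, C9 carries the acetyl group and one hydrogen and is double-bonded to N3. N3 carries a methyl group and the formal positive charge, and O6, bonded to N3, carries the formal negative charge. In `C1CC([CH:1]=[CH2:7])C1`, C1 carries the cyclobutyl group and is double-bonded to C7, a methylene end.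

Now read across the arrow. Two bonds form, C9-C1 and O6-C7. C9 is joined to C1 in the drawn product and O6 is joined to C7, so a ring closes through N3. C9-N3 drops to a single bond. C1-C7 drops to a single bond. The product `CC(=O)[C@@H:9]1[N:3](C)[O:6][CH2:7][C@@H:1]1C1CCC1` holds a five-membered ring, with the acetyl group and the cyclobutyl group on neighbouring ring carbons. The methyl group stays on N3. The path followed here runs through the exo transition state, in which the acetyl carbonyl group is s-trans to the reacting C9-N3 double bond and the reacting atoms form a ring of five atoms.

A word on the energies that come next: the setting, unless another is named: electronic energy, B3LYP-D3(BJ)/def2-SVP, the gas phase, with a barrier measured from the complex of the two partners. The bond orders are of Wiberg's kind, in the IAO basis.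

Take the pairs C9 and C1, O6 and C7: at 2% of the stretch of the path in which the bonds change, the electronic energy at B3LYP-D3(BJ)/def2-SVP in the gas phase is 6.1 kcal/mol above the complex of the two partners, with C9-C1 at 2.78 Å (bond order 0.05), O6-C7 at 2.55 Å (0.06).

How high is the barrier? The calculation gives a 17.1 kcal/mol barrier at B3LYP-D3(BJ)/def2-SVP in the gas phase, in electronic energy, above the complex of the two partners. Right beside it stands a 19.9 kcal/mol barrier at ωB97M-V/def2-TZVP//B3LYP-D3(BJ)/def2-SVP in the gas phase, in electronic energy, above the complex of the two partners.

Where does the transition state lie? The transition state is reached at 53% of the stretch of the path in which the bonds change.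

And how far have the bond changes come at that point? Judged by how far the bond changes have come at the transition state, 41% on average (under 40% early, over 60% late), the transition state is central; the per cent of the stretch says where it lies on the way, which is another measure.

Do C9-C1 and O6-C7 change together or one after the other? Along the path O6-C7 and C9-C1 change together. Looking at the saddle point itself, at the transition state, O6-C7 and C9-C1 are about equally far along. For each bond on its own, O6-C7 is half changed at 59% of the stretch of the path in which the bonds change, and C9-C1 is half changed at 60% of that stretch. The path has a single stage.

Back to the pairs C9 and C1, O6 and C7: at 97% of the stretch of the path in which the bonds change, the electronic energy at B3LYP-D3(BJ)/def2-SVP in the gas phase is 10.0 kcal/mol below the complex of the two partners, with C9-C1 at 1.70 Å (bond order 0.88), O6-C7 at 1.55 Å (0.89).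

At 97% of that stretch the path is not yet at its end: the energy there lies 8.8 kcal/mol above the minimum at the product end of the path. Over the whole path the calculation finds a reaction energy of -18.8 kcal/mol at B3LYP-D3(BJ)/def2-SVP in the gas phase, in electronic energy, between the minima at the two ends of the path.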